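Groups at the reacting atoms, straight off the drawing: `Br[C:4](=[CH2:2])[CH:8]=[O:5].C1CO[CH:7]=[CH:6]C1>>Br[C:4]1=[CH:8][O:5][C@@H:7]2OCCC[C@@H:6]2[CH2:2]1`. Bromine sits on C4 of the open-chain molecule, flanked by a methylene end at C2 and by a formyl group, with C8 as its carbon and O5 as its oxygen. The other molecule is a six-membered ring: C7 carries the ring oxygen and one hydrogen, and C6 carries a ring methylene and one hydrogen. Three methylene groups link C6 round to that oxygen. The step drawn here, read from left to right, is a hetero-Diels-Alder reaction of a heterodiene with an alkene.

Note the roles. The heterodiene is the four-atom run C2, C4, C8, O5, with double bonds at C2-C4 and C8-O5, joined through C4-C8. The alkene is C6-C7, the one double bond of the ring. No atom leaves: every atom of both molecules ends up in the product, and bromine stays on C4.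

Two bonds form, C2-C6 and O5-C7. The methylene end of the heterodiene goes to the alkene carbon that carries the ring methylene, and its oxygen end goes to the alkene carbon next to the ring oxygen. C2-C4 drops to a single bond, C8-O5 drops to a single bond, and C6-C7 drops to a single bond. C4-C8 rises to a double bond. No bond breaks. The transition state is exo, with the reacting atoms in a ring of six atoms.

New in the product is a six-membered ring containing O5, fused to the old ring along C6-C7. C7 now bears two oxygens and one hydrogen, and C6 and C7 are drawn as stereocentres.

The geometries come from B3LYP-D3(BJ)/def2-SVP; the barriers, electronic energies in the gas phase, count from the separated molecules. From B3LYP-D3(BJ)/def2-SVP to ωB97M-V/def2-TZVP this step's barrier goes from 13.5 kcal/mol to 20.4 kcal/mol: by +6.9 kcal/mol. In its class, 153 steps computed alike, the same change comes to +7.1 kcal/mol in the median and to between +6.2 kcal/mol and +8.0 kcal/mol in eight of ten: this step lies inside that span. The barrier at B3LYP-D3(BJ)/def2-SVP with the class's median added came within 0.9 kcal/mol of the barrier at ωB97M-V/def2-TZVP in eight of ten or more of these steps: allow for as much on a next step of the class. For this step too the sum came within the allowance: 20.6 kcal/mol, 0.2 kcal/mol from its barrier at ωB97M-V/def2-TZVP.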